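The bonds to make in `[CH:3]#[N+:8][NH-:9].C[C:5](c1ncco1)=[O:2]>>C[C@:5]1(c2ncco2)[NH:9][N:8]=[CH:3][O:2]1` are C3-O2 and N9-C5, and the drawing shows none that breaks outright. As drawn, from left to right, this step is a 1,3-dipolar cycloaddition of a nitrile imine to a carbonyl group. On the left, `[CH:3]#[N+:8][NH-:9]` is a chain of three heavy atoms: C3 carries one hydrogen and is triply bonded to N8, which bears the positive charge, while N9 carries one hydrogen and the negative charge. Its partner `C[C:5](=[O:2])c1ncco1` is a ketone with O2 as the carbonyl oxygen. The carbonyl carbon C5 bears a methyl group and an oxazole ring, joined through the ring carbon that stands between the ring nitrogen and the ring oxygen. In the product `C[C@:5]1(c2ncco2)[NH:9][N:8]=[CH:3][O:2]1`, O2-C5 drops to a single bond, C3-N8 is drawn as a double bond, and N8 and N9 carry no formal charge. The new ring has five atoms, in the order C5, N9, N8, C3, O2. C5 now has four different partners and is drawn as a stereocentre. Each barrier stands above the separated molecules; nothing was optimised in a solvent model: the gas-phase geometries are kept, and the energy in such a model is computed on them as they are; barriers are told in electronic energy, at B3LYP-D3(BJ)/def2-SVP. The barrier of this step is 5.8 kcal/mol in the gas phase, 7.4 kcal/mol in a conductor-like polarizable continuum model of toluene; that makes a shift of +1.6 kcal/mol. Among the steps counted for the class, 54 in all, this change of medium moves the barrier by +1.6 kcal/mol in the median; +1.0 kcal/mol to +2.1 kcal/mol covers eight of ten steps; this step belongs to those counted and lies within that span. If a further step of this class is in question, to get the barrier in the conductor-like model of toluene, add 1.6 kcal/mol to the one in the gas phase; the margin that goes with the estimate is 0.6 kcal/mol (so far does the span reach from its median); that margin is on the change of medium alone. For the step at hand, 5.8 kcal/mol plus 1.6 kcal/mol gives 7.4 kcal/mol, the very value computed in the conductor-like model of toluene, to the tenth; with nothing added the gap would be 1.6 kcal/mol.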